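The reaction `COC(=O)[C:6]1=[CH:1][C@@H:5]2[C@H](C(F)(F)F)C[C@H:4]1[O:8][C:3]2=O>>COC(=O)[C:6]1=[CH:4]C[C@@H](C(F)(F)F)[CH:5]=[CH:1]1.O=[C:3]=[O:8]` carries its methyl ester group on C6 and its trifluoromethyl group on the ring carbon bonded to C5. As drawn, from left to right, this step is a retro-Diels-Alder loss of carbon dioxide from the bicyclic adduct of a 2-pyrone and an alkene.

What stands at the reacting atoms of the reactant? C5 and C4 are the two bridgeheads, each bearing one hydrogen. Three bridges join them: C1 and C6, linked by their double bond; the carbon with the trifluoromethyl group together with a methylene group; and the lactone unit of C3 and O8. C3 bears the carbonyl oxygen and is bonded to C5, while O8 is bonded to C4. C1 bears one hydrogen and is bonded to C5; C6 bears the ester group and is bonded to C4.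

Which bonds are lost? Two bonds break: C5-C3 and C4-O8. C3, O8 and the carbonyl oxygen make up carbon dioxide, `O=[C:3]=[O:8]`, in which O8-C3 rises to a double bond.

What is new in the ring that remains? In `COC(=O)[C:6]1=[CH:4]C[C@@H](C(F)(F)F)[CH:5]=[CH:1]1`, C5-C1 rises to a double bond, C6-C4 rises to a double bond, and C1-C6 drops to a single bond. C4 and C5, the former bridgeheads, are now alkene carbons with one hydrogen each, and the ester group stands on the C6-C4 double bond.

Counted from the reactant at its lowest located minimum: electronic energies, gas phase, geometries from B3LYP-D3(BJ)/def2-SVP throughout.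

This step's barrier reads 32.0 kcal/mol at B3LYP/def2-SVP and 31.7 kcal/mol at B3LYP-D3(BJ)/def2-SVP, a move by -0.3 kcal/mol. Over 244 steps of the class, computed alike, that change has a median of -0.3 kcal/mol; its middle eight tenths run from -0.7 kcal/mol to +0.2 kcal/mol: this step lies inside that span. The class's median move is small, -0.3 kcal/mol, so it is the allowance that counts; for a next step of this class computed alike, add the class's median to its barrier at B3LYP/def2-SVP and allow 0.5 kcal/mol either way for the barrier at B3LYP-D3(BJ)/def2-SVP: of the steps counted, eight of ten or more bear that out. Taken as it is, this step's barrier at B3LYP/def2-SVP misses the one at B3LYP-D3(BJ)/def2-SVP by 0.3 kcal/mol; adding the median gives 31.7 kcal/mol and leaves 0.0 kcal/mol: within the allowance. This step is itself among the 244 steps counted.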